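I start with the drawing: `c1coc(/[CH:5]=[CH:8]/[CH:7]=[CH2:6])c1.COC(=O)C[CH:9]=[O:4]>>COC(=O)C[C@H:9]1[CH2:6][CH:7]=[CH:8][C@@H:5](c2ccco2)[O:4]1`. C5 carries the furan ring and sits at one end of the four-carbon chain. C6 is the bare methylene at the other end. C9 is the aldehyde carbon, bonded to O4, and next to C9 stands a methylene that carries the ester group.

The step drawn here, read from left to right, is a hetero-Diels-Alder reaction of a diene with a heterodienophile.

Two bonds form: C6-C9 and C5-O4. I go through the rest of the drawing bond by bond. C7-C8 rises to a double bond. C6-C7 drops to a single bond. C8-C5 drops to a single bond. C9-O4 drops to a single bond. The product holds a six-membered ring of five carbons and O4, with the furan ring on C5 and the ester-bearing methylene on C9.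

Now the saddle point. Its reacting atoms form a ring of six atoms, and its shape is endo. I take that structure and the minima on both sides as optimised at B3LYP-D3(BJ)/def2-SVP. Every other level here is a single point on those geometries. How high is the barrier at each level? How far apart do the numbers stand from level to level? What does the reaction energy come to at each?

Unless something else is named, barriers are counted from the separated molecules and given in electronic energy, in the gas phase, at B3LYP-D3(BJ)/def2-SVP.

My reference is a barrier of 15.8 kcal/mol at B3LYP-D3(BJ)/def2-SVP in the gas phase, in electronic energy, above the separated molecules. On those geometries, a different basis set gives a barrier of 14.7 kcal/mol at B3LYP-D3(BJ)/6-31G(d)//B3LYP-D3(BJ)/def2-SVP in the gas phase, in electronic energy, above the separated molecules. Next comes a barrier of 19.0 kcal/mol at ωB97X-D/def2-SVP//B3LYP-D3(BJ)/def2-SVP in the gas phase, in electronic energy, above the separated molecules. The remaining level yields a barrier of 20.4 kcal/mol at ωB97X-D/6-311+G(d,p)//B3LYP-D3(BJ)/def2-SVP in the gas phase, in electronic energy, above the separated molecules.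

Now the reaction energies, in the same order. I begin with a -20.6 kcal/mol reaction energy at B3LYP-D3(BJ)/def2-SVP in the gas phase, in electronic energy, between the separate, relaxed molecules of the two sides. Next I write down a -20.1 kcal/mol reaction energy at B3LYP-D3(BJ)/6-31G(d)//B3LYP-D3(BJ)/def2-SVP in the gas phase, in electronic energy, between the separate, relaxed molecules of the two sides. Then comes a -27.9 kcal/mol reaction energy at ωB97X-D/def2-SVP//B3LYP-D3(BJ)/def2-SVP in the gas phase, in electronic energy, between the separate, relaxed molecules of the two sides. The series closes with a -21.5 kcal/mol reaction energy at ωB97X-D/6-311+G(d,p)//B3LYP-D3(BJ)/def2-SVP in the gas phase, in electronic energy, between the separate, relaxed molecules of the two sides.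

Back to the barrier, one level at a time. On the same geometries, with B3LYP-D3(BJ)/def2-SVP as the reference, B3LYP-D3(BJ)/6-31G(d)//B3LYP-D3(BJ)/def2-SVP gives a barrier, counted from the separated molecules, that is 1.1 kcal/mol lower, in electronic energy in the gas phase. Turning to the next level, with B3LYP-D3(BJ)/def2-SVP as the reference, ωB97X-D/def2-SVP//B3LYP-D3(BJ)/def2-SVP gives a barrier, counted from the separated molecules, that is 3.2 kcal/mol higher, in electronic energy in the gas phase. And for the remaining level, with B3LYP-D3(BJ)/def2-SVP as the reference, ωB97X-D/6-311+G(d,p)//B3LYP-D3(BJ)/def2-SVP gives a barrier, counted from the separated molecules, that is 4.6 kcal/mol higher, in electronic energy in the gas phase.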